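Two imine groups sit on adjacent atoms of the five-membered ring of the reactant `[H]/N=[C:9]1\[N:3]=[CH:6]C\[C:8]1=N/[H]`: one on C9, one on C8, each imine nitrogen bearing one hydrogen. C9 and C8 are bonded to each other. The other ring neighbour of C9 is N3, and N3 is doubly bonded to C6, which carries one hydrogen. A methylene group stands between C6 and C8 and completes the ring.

What is the step as drawn? It is `[H]/N=[C:9]1\[N:3]=[CH:6]C\[C:8]1=N/[H]>>[H]/N=[C:8]1\C[CH:6]1[N:3]=[C:9]=N`.

What is called its class here: steps of two public data sets, computed anew, whose bonds form, break and change in order between the same elements and in the same pattern as this one's.

What do the four reacting atoms carry apart from one another? C8 carries an imine group and the methylene group, C9 an imine group, C6 a hydrogen and the methylene group, and N3 nothing at all.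

Which bonds change? One bond forms and one breaks. C8-C6 forms, a new bond between the two ring carbons that the methylene group links. C9-C8 breaks. Two bonds change order as drawn: C9-N3 rises to a double bond, and C6-N3 drops to a single bond.

What shape do the reacting atoms take at the saddle point? There C8, C6, N3 and C9 form a ring of four atoms.

What is new in the product? The five-membered ring is gone, and a three-membered ring of C8, C6 and the methylene carbon stands in its place. C8 keeps its imine group. C6 keeps its hydrogen and now bears a carbodiimide group through N3. In that group C9 is doubly bonded to both of its nitrogens, and the end nitrogen keeps its hydrogen.

Gas phase, electronic energies, barriers from the minimum at the reactant end of the path; the geometries come from B3LYP-D3(BJ)/def2-SVP.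

This step's barrier is 94.7 kcal/mol at M06-2X/def2-TZVP and 96.8 kcal/mol at ωB97M-V/def2-TZVP: it moves by +2.1 kcal/mol.

Of its class 135 steps are computed alike: for them that move has a median of +0.7 kcal/mol, and eight of ten lie between -1.7 kcal/mol and +2.5 kcal/mol: this step lies inside that span.

What to allow for on a next step of this class computed alike: 2.4 kcal/mol around the barrier at M06-2X/def2-TZVP with the class's median added, as in eight of ten or more of these steps.

This step's own sum, 95.4 kcal/mol, misses its barrier at ωB97M-V/def2-TZVP by 1.4 kcal/mol: within the allowance; without the median added the miss is 2.1 kcal/mol; this step is one of the 135 steps counted.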